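Student: How much does the barrier of this ring closure depend on the level of theory?

Tutor: Start with the bonds in `Fc1cc(F)cc([C:5]#[N+:7][S-:3])c1.C[C:1]#[C:4]Br>>C[c:1]1[c:5](-c2cc(F)cc(F)c2)[n:7][s:3][c:4]1Br`: C5-C1 and S3-C4 have to be made. As drawn, no bond breaks: C5-N7 and C1-C4 are triple bonds in the reactants and ring bonds in the product. Read the two partners atom by atom. In `Fc1cc(F)cc([C:5]#[N+:7][S-:3])c1`, C5 carries the difluorophenyl ring, N7 bears a formal plus charge and S3 a formal minus charge. In `C[C:1]#[C:4]Br`, C1 carries the methyl group and C4 the bromine. So C5 joins the methyl-bearing carbon, S3 joins the bromine-bearing carbon, and `Cc1c(-c2cc(F)cc(F)c2)nsc1Br` has a five-membered ring.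

The step drawn here, read from left to right, is a 1,3-dipolar cycloaddition of a nitrile sulfide to an alkyne.

The saddle point and the minima on both sides were optimised at B3LYP-D3(BJ)/def2-SVP, and every other level is a single point on those structures. That leaves three plain questions. How high is the barrier at the level of the geometry? What does each other level do to that number? And what energy separates the two sides of the reaction?

The level is B3LYP-D3(BJ)/def2-SVP in the gas phase and the energies are given in electronic energy, unless something else is named; a barrier is counted from the separated molecules.

Take the shifts one at a time, beginning with the dispersion term: at B3LYP-D3(BJ)/def2-SVP, in electronic energy, the D3(BJ) dispersion term lowers the barrier, counted from the separated molecules, by 9.1 kcal/mol. Keep that dispersion term and turn to the second basis set: set against B3LYP-D3(BJ)/def2-SVP, B3LYP-D3(BJ)/def2-TZVP//B3LYP-D3(BJ)/def2-SVP raises the barrier, counted from the separated molecules, by 1.9 kcal/mol, both in electronic energy in the gas phase. The next level brings another functional on the first basis set: set against B3LYP-D3(BJ)/def2-SVP, PBE0-D3(BJ)/def2-SVP//B3LYP-D3(BJ)/def2-SVP moves the barrier, counted from the separated molecules, by 0.0 kcal/mol, which counts as about the same, both in electronic energy in the gas phase. Give that new functional the second basis set as well: set against B3LYP-D3(BJ)/def2-SVP, PBE0-D3(BJ)/def2-TZVP//B3LYP-D3(BJ)/def2-SVP raises the barrier, counted from the separated molecules, by 1.6 kcal/mol, both in electronic energy in the gas phase. The series closes with a third functional: set against B3LYP-D3(BJ)/def2-SVP, ωB97M-V/def2-TZVP//B3LYP-D3(BJ)/def2-SVP raises the barrier, counted from the separated molecules, by 3.3 kcal/mol, both in electronic energy in the gas phase.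

Now for the heights that belong to those shifts, level by level: the barrier in electronic energy above the separated molecules in the gas phase, always with the saddle point and the minima on both sides as optimised at B3LYP-D3(BJ)/def2-SVP, comes to 10.9 kcal/mol at B3LYP-D3(BJ)/def2-SVP, 20.0 kcal/mol at B3LYP/def2-SVP, 12.8 kcal/mol at B3LYP-D3(BJ)/def2-TZVP, 10.9 kcal/mol at PBE0-D3(BJ)/def2-SVP, 12.5 kcal/mol at PBE0-D3(BJ)/def2-TZVP and 14.2 kcal/mol at ωB97M-V/def2-TZVP.

The reaction energies come in the same sequence of levels. The opening entry is a reaction energy in electronic energy between the separate, relaxed molecules of the two sides at B3LYP-D3(BJ)/def2-SVP in the gas phase that comes to -81.3 kcal/mol. Beside it stands a reaction energy in electronic energy between the separate, relaxed molecules of the two sides at B3LYP/def2-SVP//B3LYP-D3(BJ)/def2-SVP in the gas phase that comes to -71.2 kcal/mol. The calculation continues with a reaction energy in electronic energy between the separate, relaxed molecules of the two sides at B3LYP-D3(BJ)/def2-TZVP//B3LYP-D3(BJ)/def2-SVP in the gas phase that comes to -79.5 kcal/mol. Next comes a reaction energy in electronic energy between the separate, relaxed molecules of the two sides at PBE0-D3(BJ)/def2-SVP//B3LYP-D3(BJ)/def2-SVP in the gas phase that comes to -90.9 kcal/mol. After that stands a reaction energy in electronic energy between the separate, relaxed molecules of the two sides at PBE0-D3(BJ)/def2-TZVP//B3LYP-D3(BJ)/def2-SVP in the gas phase that comes to -90.9 kcal/mol. The series ends with a reaction energy in electronic energy between the separate, relaxed molecules of the two sides at ωB97M-V/def2-TZVP//B3LYP-D3(BJ)/def2-SVP in the gas phase that comes to -89.3 kcal/mol.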